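Question: for the step below, how high is the barrier, and what margin goes with that figure on a further step of the same class?

In the alkyne `CC(C)(C1CC1)[C:8]#[CH:6]`, C6 is the terminal carbon and carries one hydrogen, while C8 is bonded to a quaternary carbon bearing two methyl groups and a cyclopropyl ring. In the sulfenic acid `C[S:9][OH:3]`, S9 carries a methyl group and is singly bonded to O3, and O3 carries H3. The reaction as drawn is `CC(C)(C1CC1)[C:8]#[CH:6].C[S:9][OH:3]>>CC(C)(C1CC1)/[CH:8]=[CH:6]/[S@@:9](C)=[O:3]`.

As drawn, from left to right, this step is a syn addition of a sulfenic acid to an alkyne over five centres, giving the vinyl sulfoxide.

Sulfur and hydrogen end up on different carbons of the alkyne. The C6-S9 bond forms at the terminal carbon, and the C8-H3 bond forms at the carbon attached to the quaternary centre. H3 is taken from oxygen, so the O3-H3 bond breaks. The C8-C6 triple bond becomes a double bond. New in the product `C[S@@:9](=[O:3])/[CH:6]=[CH:8]/C(C)(C)C1CC1` is the vinyl group on sulfur: C6 now bears S9, C8 now bears the former H3, and S9 bears O3 as the doubly bonded oxygen of the sulfoxide.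

In the steps of this class two molecules meet at the saddle point; either barrier is a height above the separated molecules; energies, harmonic frequencies and geometries are from B3LYP-D3(BJ)/def2-SVP, each gas ideal, 1 atm, 298.15 K. Zero-point energy, thermal enthalpy and entropy all change on the way up; the first two changes, and minus the temperature times the third, make the electronic barrier a free energy of activation. This step shows 8.7 kcal/mol as electronic barrier and 19.8 kcal/mol in free energy, hence a correction of +11.1 kcal/mol. By itself the entropy term is +13.1 kcal/mol: two molecules that moved freely are one unit at the saddle point, and that motion is now vibration. +10.7 kcal/mol is the median correction over 338 of the class's steps, and +9.4 kcal/mol to +12.2 kcal/mol holds four in five of them; the step told here lies inside that range. The rule to carry over: electronic barrier plus 10.7 kcal/mol gives the barrier in free energy, within 1.5 kcal/mol for at least four in five counted steps. Here: 19.4 kcal/mol by the sum, 19.8 kcal/mol by the calculation: 0.4 kcal/mol apart, inside the margin.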